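`F/[CH:7]=[CH:3]/[CH:1]=[CH2:2].Clc1ccccc1[CH:8]=[O:4]`

What does one swap of the aryl group on C8 do to this ring closure? I begin with the drawing. The 2-chlorophenyl member is `F/[CH:7]=[CH:3]/[CH:1]=[CH2:2].Clc1ccccc1[CH:8]=[O:4]>>F[C@@H:7]1[CH:3]=[CH:1][CH2:2][C@H:8](c2ccccc2Cl)[O:4]1`. The 3-fluorophenyl member is `F/[CH:7]=[CH:3]/[CH:1]=[CH2:2].Fc1cccc([CH:8]=[O:4])c1>>Fc1cccc([C@@H:8]2[CH2:2][CH:1]=[CH:3][C@H:7](F)[O:4]2)c1`. Both start from the diene `C=C/C=C/F`. The aldehydes differ: `O=Cc1ccccc1Cl` in one, `O=Cc1cccc(F)c1` in the other.

I read the bonds. C2-C8 forms. C7-O4 forms. Two bonds form, and a ring of six atoms closes, with O4 in it. C8-O4 drops to a single bond. C1-C3 rises to a double bond. C2-C1 and C3-C7 each drop to a single bond.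

Now the change. The aryl group hangs on C8. C8 gains a bond in this step. That puts the group directly on a reacting atom. The chlorine stands on the ring carbon next to the one that carries C8. The fluorine stands two ring bonds away from that carbon. Nothing else differs.

I have two questions. What happens to the barrier? Where does each member end up? I need energies now. The setting, unless another is named: electronic energy, ωB97M-V/def2-TZVP//B3LYP-D3(BJ)/def2-SVP, the gas phase, with a barrier measured from the separated molecules. I take the barrier straight away. Going from the 2-chlorophenyl member to the 3-fluorophenyl member raises the barrier in electronic energy above the separated molecules at ωB97M-V/def2-TZVP//B3LYP-D3(BJ)/def2-SVP in the gas phase by 2.1 kcal/mol, from 19.5 kcal/mol to 21.6 kcal/mol.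

Next I look at the transition states, one member beside the other. The charges are IAO charges and the bond orders are of Wiberg's kind, in the IAO basis, at B3LYP-D3(BJ)/def2-SVP. Where does each stand on the path? The transition state is central in both members.

I go to the changed carbon. C2-C8 is the new bond that ends there. How far has it come in each member? Then C7-O4, which ends on O4, the partner of C8. How far has that one come? And the charges: what sits on C2, C7, C8 and O4 in each member? The two members are about the same in the share of its change in bond order that C2-C8 has made, the share of its change in bond order that C7-O4 has made, the charge on C2, the charge on C7, the charge on C8 and the charge on O4, all at the transition state. I write that down and move on to where the step ends.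

The product carries the new ring, with fluorine on C7 and the aryl group on C8. How do the two reaction energies stand? The reaction energy in electronic energy between the separate, relaxed molecules of the two sides at ωB97M-V/def2-TZVP//B3LYP-D3(BJ)/def2-SVP in the gas phase for the 2-chlorophenyl member, -30.9 kcal/mol, is lower than that for the 3-fluorophenyl member, -29.0 kcal/mol. One pair of barriers is left to set side by side. The barrier in electronic energy above the separated molecules at B3LYP-D3(BJ)/def2-SVP in the gas phase for the 2-chlorophenyl member, 14.4 kcal/mol, is lower than that for the 3-fluorophenyl member, 16.8 kcal/mol.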